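`C[C@@H:1](c1ccc([N+](=O)[O-])cc1)[CH2:2][O:7][CH:3]=[O:5]>>C[C:1](c1ccc([N+](=O)[O-])cc1)=[CH2:2].[O:7]=[CH:3][OH:5]`

`CC(C)[C@@H:1](C)[CH2:2][O:7][CH:3]=[O:5]>>CC(C)[C:1](C)=[CH2:2].[O:7]=[CH:3][OH:5]`

Taken from left to right as drawn, each of the two reactions is an ester pyrolysis (syn elimination of an acid from a carboxylic or carbonic ester).

The 4-nitrophenyl member and the isopropyl member share the same set of named atoms and the same changes of bonds. On the left-hand side of each reaction stands one molecule, a formate ester. Its methylene carbon C2 is bound to C1 and to the ester oxygen O7; O7 is bound to the formyl carbon C3, and C3 to the carbonyl oxygen O5. C1 carries H1 and a methyl group. On the right-hand side of each reaction stand two molecules: an alkene, which holds C1 and C2, and formic acid, which holds O7, C3, O5 and H1.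

Between the two sides, H1-O5 is a new bond, while H1-C1 and C2-O7 are gone. C1-C2 rises to a double bond, as does O7-C3, and C3-O5 drops to a single bond.

The one group that is changed is the group on C1: an aryl ring in the 4-nitrophenyl member, with its nitro group at the ring position opposite the carbon bound to C1, and a branched alkyl group in the isopropyl member. On the left-hand side this group sits directly on C1, an atom whose bonds change, beside H1 and C2. On the right-hand side it sits on the same atom, now an end of the double bond C1-C2 in the alkene. Formic acid carries no part of it.

Two reaction energies within 1.0 kcal/mol of each other are too close to call; otherwise the more negative one is named as the lower; both reaction energies are defined alike: the difference between the separate, relaxed molecules of the two sides, with the left-hand side subtracted; at neither level is a structure relaxed again: reactants and products stand as optimised at B3LYP-D3(BJ)/def2-SVP; only the level changes; the reaction energies stay electronic and in the gas phase.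

The 4-nitrophenyl member's reaction energy at B3LYP-D3(BJ)/def2-SVP amounts to 16.4 kcal/mol, the isopropyl member's to 18.1 kcal/mol: a difference of 1.7 kcal/mol, and the 4-nitrophenyl member lies lower.

At B3LYP-D3(BJ)/def2-TZVP the 4-nitrophenyl member shows a reaction energy of 11.4 kcal/mol, the isopropyl member one of 12.4 kcal/mol: a difference of 1.0 kcal/mol, too close to call.

The isopropyl member's reaction energy less the 4-nitrophenyl member's equals the energy of an exchange on paper, in which the isopropyl member's reaction runs forwards and the 4-nitrophenyl member's backwards.

The step from B3LYP-D3(BJ)/def2-SVP to B3LYP-D3(BJ)/def2-TZVP changes the reaction energy of the 4-nitrophenyl member by -5.0 kcal/mol and that of the isopropyl member by -5.7 kcal/mol; with its sign, the difference is +1.7 kcal/mol before and +1.0 kcal/mol after the change, 0.7 kcal/mol apart.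

For this class the count runs over 204 pairs, which draw on 220 reactions: by size, reaction energies shift by 5.1 kcal/mol in the median and differences change by 0.5 kcal/mol; eight in ten differences change by no more than 0.9 kcal/mol; for the 128 pairs that can be ranked at B3LYP-D3(BJ)/def2-SVP, the ranking at B3LYP-D3(BJ)/def2-TZVP is the same in 114, reversed in none and too close to call in 14; this pair is one of the pairs counted for the class.

If a pair is a new one of this class, estimate the difference at B3LYP-D3(BJ)/def2-TZVP by the one at B3LYP-D3(BJ)/def2-SVP; eight times out of ten the two lie within 0.9 kcal/mol; of the 128 ranked pairs the ranking survives in 114; one reaction energy alone shifts by 5.1 kcal/mol in the median, at least double the 0.5 kcal/mol of a difference; the 0.9 kcal/mol reflects how the differences scatter, not how accurate either level is.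

Held against that rule, this pair's difference changes by 0.7 kcal/mol, within the rule's 0.9 kcal/mol; the ranking that can be given at B3LYP-D3(BJ)/def2-SVP, with the 4-nitrophenyl member lower, is too close to call at B3LYP-D3(BJ)/def2-TZVP.

How often such an estimate holds was counted on some computed cases of the class; for further cases it may hold less often.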